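Groups at the reacting atoms, straight from the drawing `COC[C:6](=[O:2])/[CH:4]=[C:5](/C)[O:9][SiH:8](C)C>>COC/[C:6]([O:2][SiH:8](C)C)=[CH:4]/[C:5](C)=[O:9]`: C6 carries a methoxymethyl group and the carbonyl oxygen O2; C5 carries a methyl group and O9; C4, between them, carries one hydrogen; O9 carries the silicon Si8, which has one hydrogen and two methyl groups of its own. As drawn, from left to right, this step is a 1,5-shift of a silyl group between the two oxygens of a silyl enol ether of a 1,3-dicarbonyl compound. So in the reactant C6 is a ketone carbon, C5 is the enol ether carbon, and C6 and O9 stand cis across the C4-C5 double bond. Neither molecule as drawn holds a ring. The two oxygens in play, O2 and O9, sit at the ends of the three-carbon chain C6, C4, C5, and Si8 is bonded to one of them on each side of the arrow. In the step O2-Si8 forms and O9-Si8 breaks. C6-C4 rises to a double bond and C4-C5 drops to a single bond. C5-O9 rises to a double bond and O2-C6 drops to a single bond. New in the product: the silyl group on O2, a double bond from C6 to C4 with O2 and C5 cis across it, and a ketone at C5 with O9 as its carbonyl oxygen. The methoxymethyl group on C6, the methyl group on C5 and the substituents on Si8 stay as they were. The two ends of the chain differ, so reactant and product are two different isomers. Gas phase, electronic energies, barriers from the reactant at its lowest located minimum; the geometries come from B3LYP-D3(BJ)/def2-SVP. The barrier of this step: 7.0 kcal/mol at B3LYP/def2-SVP; 7.2 kcal/mol at B3LYP-D3(BJ)/def2-SVP; the move, +0.2 kcal/mol. Of its class 96 steps are computed alike: for them that move has a median of -0.3 kcal/mol, and eight of ten lie between -0.8 kcal/mol and +0.4 kcal/mol: this step lies inside that span. Between B3LYP/def2-SVP and B3LYP-D3(BJ)/def2-SVP the class's median move is small, -0.3 kcal/mol: on a next step of this class computed alike it is the allowance that counts: 0.7 kcal/mol around the barrier at B3LYP/def2-SVP with the median added, as in eight of ten or more of these steps. For this step the sum is 6.7 kcal/mol and the barrier at B3LYP-D3(BJ)/def2-SVP 7.2 kcal/mol: 0.5 kcal/mol apart, within the allowance; with nothing added the two barriers lie 0.2 kcal/mol apart; this step is itself among the 96 steps counted.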